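`C/[N+:4]([CH2-:5])=[CH:8]\C#N.C[C:3]#[C:7]Br>>C[N:4]1[CH2:5][C:7](Br)=[C:3](C)[C@@H:8]1C#N`

`C=C/[CH:8]=[N+:4](\C)[CH2-:5].C[C:3]#[C:7]Br>>C=C[C@H:8]1[N:4](C)[CH2:5][C:7](Br)=[C:3]1C`

The two reactions shown share their class: either one, taken from left to right as drawn, is a 1,3-dipolar cycloaddition of an azomethine ylide to an alkyne.

One group separates the two structures: on C8 the cyano member has a cyano group where the vinyl member has a vinyl group. The left-hand side of each member holds two molecules. One is the azomethine ylide, with a positive formal charge on N4, a negative one on the methylene end C5, a methyl group on N4 and a double bond from N4 to C8. The other, the same in both members, is an alkyne whose triple bond joins C3, which bears a methyl group, to C7, which bears a bromine atom. The right-hand side of each member is one neutral molecule with a ring of five atoms: N4, C5, C7, C3 and C8. It has two bonds that the left-hand side lacks, C8-C3 and C5-C7. No bond is gone outright. C3-C7, triple on the left, is a double bond on the right, and the carbon-nitrogen bond at C8, double on the left, is a single bond there; the formal charges on N4 and C5 are gone. The changed group stands directly on C8, an atom whose bonds change, on both sides of each reaction; on the right-hand side C8 is the ring carbon between N4 and C3.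

For both members the reaction energy is taken between the separate, relaxed molecules of the two sides, right-hand side less left-hand side; which member has the lower, that is the more negative, reaction energy is said only for differences above 1.0 kcal/mol; the same structures, those optimised in the gas phase, are used in both media; the level B3LYP-D3(BJ)/def2-SVP and electronic energy are common to the four reaction energies. In the gas phase the reaction energy of the cyano member is -78.3 kcal/mol and that of the vinyl member -83.8 kcal/mol; the two differ by 5.5 kcal/mol, with the vinyl member the lower. The reaction energies in a conductor-like polarizable continuum model of acetonitrile are -72.9 kcal/mol (the cyano member) and -79.7 kcal/mol (the vinyl member); the difference comes to 6.8 kcal/mol, and the lower value belongs to the vinyl member. The vinyl member's reaction energy less the cyano member's equals the energy of an exchange on paper, in which the vinyl member's reaction runs forwards and the cyano member's backwards. As the medium changes, the cyano member's reaction energy shifts by +5.4 kcal/mol, the vinyl member's by +4.1 kcal/mol; the difference between the two changes by 1.3 kcal/mol, from -5.5 kcal/mol to -6.8 kcal/mol. For 545 pairs from 374 reactions of the class, by size, reaction energies shift by 4.2 kcal/mol in the median and differences change by 0.8 kcal/mol; eight in ten differences change by no more than 1.5 kcal/mol; for the 468 pairs that can be ranked in the gas phase, the ranking in the conductor-like model of acetonitrile is the same in 444, reversed in none and too close to call in 24; this pair was itself counted. If the pair is a new one of this class, the difference in the conductor-like model of acetonitrile can be put equal to the one in the gas phase, a rule that is off by 1.5 kcal/mol or less eight times out of ten; the ranking is kept in 444 of 468 ranked pairs; the 0.8 kcal/mol of a difference compares with 4.2 kcal/mol for a reaction energy on its own: at least double; whether the continuum model is right in itself, these counts do not say. Held against that rule, this pair's difference changes by 1.3 kcal/mol, within the rule's 1.5 kcal/mol; and the vinyl member keeps the lower reaction energy from the gas phase to the conductor-like model of acetonitrile.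

How often such an estimate holds was counted on some computed cases of the class; for further cases it may hold less often.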